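I start with the drawing: `[CH:7]#[N+:3][S-:2].CO[C:1]1=[CH:9]CCCC1=O>>CO[C@:1]12C(=O)CCC[C@H:9]1[S:2][N:3]=[CH:7]2`. C1 carries a methoxy group and sits next to the ring carbonyl. C9 carries one hydrogen and a ring methylene. The ring of this enone has six atoms. In the other molecule, C7 carries a hydrogen and is triple-bonded to N3, which bears the positive charge. S2 bears the negative charge. Two bonds form: C7-C1 and S2-C9. C1-C9 drops to a single bond, and C7-N3 drops to a double bond. The product holds a new five-membered ring fused to the six-membered one.

As drawn, from left to right, this step is a 1,3-dipolar cycloaddition of a nitrile sulfide to an alkene.

How high is the barrier? I begin with the forecaster, who had only the structures. The forecaster reasoned that the dipole was high in energy and that its nitrogen-sulfur bond was weak. It expected the dipole to react readily. It expected the trisubstituted alkene and the quaternary centre at C1 to raise the barrier somewhat. On the reaction energy, the forecaster reasoned that two pi bonds would be traded for two new sigma bonds. It expected the reaction to release energy as the unstable dipole was consumed. The forecaster thought the lost conjugation of the enone would trim that release.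

Now I need numbers. Energies are given in electronic energy at ωB97M-V/def2-TZVP//B3LYP-D3(BJ)/def2-SVP in the gas phase, unless something else is named, and a barrier is counted from the separated molecules. The calculation gives a 10.1 kcal/mol barrier in electronic energy above the separated molecules at ωB97M-V/def2-TZVP//B3LYP-D3(BJ)/def2-SVP in the gas phase. The blind forecast of 13.0 kcal/mol for the barrier in electronic energy above the separated molecules at ωB97M-V/def2-TZVP//B3LYP-D3(BJ)/def2-SVP in the gas phase lies 2.9 kcal/mol over the calculated value.

I walk through the kinds of energy now. Zero-point energy comes next, and I write down a 10.9 kcal/mol barrier in electronic energy with zero-point energy above the separated molecules at ωB97M-V/def2-TZVP//B3LYP-D3(BJ)/def2-SVP in the gas phase. Enthalpy is the next stop. The enthalpy of activation is the difference in heat content between the saddle point and the starting molecules at constant pressure. I note a 10.3 kcal/mol barrier in enthalpy above the separated molecules at ωB97M-V/def2-TZVP//B3LYP-D3(BJ)/def2-SVP in the gas phase. Free energy with harmonic modes brings a 21.9 kcal/mol barrier in free energy (harmonic, 1 atm) above the separated molecules at ωB97M-V/def2-TZVP//B3LYP-D3(BJ)/def2-SVP in the gas phase. With the low modes after Grimme, I have a 22.5 kcal/mol barrier in free energy (low modes after Grimme, 1 atm) above the separated molecules at ωB97M-V/def2-TZVP//B3LYP-D3(BJ)/def2-SVP in the gas phase. I switch the standard state and take the harmonic modes again, which brings a 20.0 kcal/mol barrier in free energy (harmonic, 1 M) above the separated molecules at ωB97M-V/def2-TZVP//B3LYP-D3(BJ)/def2-SVP in the gas phase. The low modes after Grimme at that standard state bring a 20.6 kcal/mol barrier in free energy (low modes after Grimme, 1 M) above the separated molecules at ωB97M-V/def2-TZVP//B3LYP-D3(BJ)/def2-SVP in the gas phase.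

Next question: where do I start the count? The two partners form a complex at the reactant end of the path. I can count from there. That start brings a 15.8 kcal/mol barrier in electronic energy above the complex of the two partners at ωB97M-V/def2-TZVP//B3LYP-D3(BJ)/def2-SVP in the gas phase. With low modes after Grimme, I write down a 17.7 kcal/mol barrier in free energy (low modes after Grimme, 1 atm) above the complex of the two partners at ωB97M-V/def2-TZVP//B3LYP-D3(BJ)/def2-SVP in the gas phase. The harmonic modes bring an 18.9 kcal/mol barrier in free energy (harmonic, 1 atm) above the complex of the two partners at ωB97M-V/def2-TZVP//B3LYP-D3(BJ)/def2-SVP in the gas phase.

The two zeros have a gap of their own. Counted from the complex of the two partners the barrier in electronic energy at B3LYP-D3(BJ)/def2-SVP in the gas phase is 7.9 kcal/mol higher than counted from the separated molecules. One caution: in a basis of this size each partner borrows the other's basis functions once the two are close, which lowers the complex and the transition state by a few kcal/mol against the separated molecules (basis-set superposition).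

Where does the step lead? The calculation finds a reaction energy in electronic energy between the separate, relaxed molecules of the two sides at ωB97M-V/def2-TZVP//B3LYP-D3(BJ)/def2-SVP in the gas phase that comes to -44.3 kcal/mol. The blind forecast of -45.0 kcal/mol for the reaction energy in electronic energy between the separate, relaxed molecules of the two sides at ωB97M-V/def2-TZVP//B3LYP-D3(BJ)/def2-SVP in the gas phase lies 0.7 kcal/mol under the calculated value and counts as a hit. I also have a reaction energy in electronic energy between the minima at the two ends of the path at ωB97M-V/def2-TZVP//B3LYP-D3(BJ)/def2-SVP in the gas phase that comes to -38.6 kcal/mol. Last, I note a reaction energy in electronic energy between the minima at the two ends of the path at B3LYP-D3(BJ)/def2-SVP in the gas phase that comes to -28.1 kcal/mol.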